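What has to be known about `O[C@H]1[C@@H]2[C@@H]3[C@H]4C[C@H]5[C@@H]3[C@@H]2[C@H]([OH:7])[C@H]5[C@@H]14.Cn1cc[n+:1]([C:6](C)=O)c1.C[C:3](=O)[O-:5]>>C[C:6](=O)[O:7][C@H]1[C@@H]2[C@@H]3[C@H](O)[C@H]4[C@@H]5C[C@@H]([C@H]2[C@@H]53)[C@H]41.C[C:3](=O)[OH:5].Cn1cc[n:1]c1` before its barrier can be named?

The forecaster reasoned at once that the acetyl methylimidazolium was a very strong acylating agent. The forecaster had the structures, the changing bonds, the method and the questions, and no number. It reasoned that the leaving group was excellent as well. What, then, would it cost to reach the transition state? The forecaster pictured the reactants in the gas phase as a tightly bound ion pair held by electrostatics. It reasoned that reaching the transition state would mean partly reorganizing this pair. It argued that the cage-flanked secondary hydroxyl group would have to be brought up to C6. The forecaster concluded that this reorganization would be the real cost of the step.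

And what would the transition state look like? The forecaster reasoned that acetate in the gas phase would be a strong base. The proton should be well advanced, with O7-H7 clearly stretched and H7 shared but moving towards O5. For C6-N1 the forecaster assumed a long, weak bond for an amide-type link. It reasoned that the ring nitrogen lone pair would give little donation to the carbonyl. It assumed that the imidazole would leave easily. The forecaster expected C6-N1 to be substantially stretched at the saddle point and not broken.

Now to the calculation.

The drawing shows an acyl transfer from an acyl imidazolium ion to an alcohol, with a carboxylate taking the proton.

The energies and coordinates are those of OrbMol v2, a neural network potential. The potential approximates ωB97M-V with def2-TZVPD. A small network taught on like steps at the potential's target DFT level corrected each electronic energy.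

Barriers count from the path's first minimum, as gas-phase electronic energy; at the reactant end the molecules form a single complex.

How high is the climb to the saddle point? The calculation finds a 19.5 kcal/mol barrier. The blind forecast of 13.0 kcal/mol for the barrier was 6.5 kcal/mol too low. And the energy balance of the step? This step has a reaction energy that comes to -15.5 kcal/mol, between the two end minima, with the products still together as one complex. One conformer and arrangement of the partners was followed, and a lower one may exist.

As drawn, O7-C6 and H7-O5 form, while C6-N1 and O7-H7 break. What do the two forming bonds measure at the saddle point? The computed structure has O7-C6 of length 1.85 Å in the transition structure and H7-O5 at 1.31 Å at the saddle. The product side has O7-C6 of length 1.36 Å at the path's product end and H7-O5 at 0.98 Å at the path's end. How much bonding goes with those distances at the saddle point? GFN2-xTB gave the bond orders, of Wiberg's kind. The two forming bonds show O7-C6 with a bond order of 0.40 in the transition structure and H7-O5 with a bond order of 0.32. On the acetate side, the same structure has C3-O5 with a bond order of 1.29.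

What of the bond to the ring nitrogen? The computed saddle point carries C6-N1 with a bond order of 0.78. The computed lengths are C6-N1 at 1.45 Å at the start of the path and C6-N1 at 1.54 Å in the transition structure. On this distance, the guess of 1.75 Å for C6-N1 proved 0.21 Å too long.

One question remains: how far has the bond to the proton stretched? The computed saddle point carries O7-H7 with a bond order of 0.51. The computed lengths are O7-H7 at 0.98 Å at the start of the path and O7-H7 at 1.13 Å at the saddle point. The forecast of 1.25 Å for O7-H7 lay 0.12 Å too long. Zero-point energy is left out of the electronic energies, and a hydrogen moves in this step. The path ends with the imidazole off the carbon, and a shallow adduct in between cannot be ruled out at the reference level.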